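In `C/[C:1]([CH3:2])=[CH:9]/[CH:7]=[N:6]/C1CC1>>C[C:1](=[CH2:2])/[CH:9]=[CH:7]\[NH:6]C1CC1`, the bond to be made is H2-N6 and the bond to be broken is H2-C2.

As drawn, from left to right, this step is a [1,5] sigmatropic shift of hydrogen from a methyl group, cis to the imine carbon and facing the lone pair of nitrogen, to the nitrogen of a 1-azadiene, giving a dienamine.

What is the molecule on the left? It is an imine, with its carbon-nitrogen double bond between C7 and N6. C7 is joined through C9 to a carbon-carbon double bond, C1-C9, and C2 is the methyl group that gives up H2.

What is the molecule on the right? It is a secondary amine: the former H2 now stands on N6. C2 has become a methylene end, and the two carbon-carbon double bonds lie between C2 and C1 and between C9 and C7. C1 and N6 stand cis across the C9-C7 double bond.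

How do the remaining bonds of the chain change? C2-C1 rises to a double bond, and so does C9-C7. C1-C9 drops to a single bond, and so does C7-N6.

What else sits at the reacting atoms? N6 carries a cyclopropyl group, and C1 carries a second methyl group.

In this class one molecule becomes another; a reaction energy here is the product side's energy less the reactant side's, taken between the reactant and the product, each at its lowest located minimum; everything here is at B3LYP-D3(BJ)/def2-SVP in the gas phase, the geometries and harmonic frequencies too.

In electronic energy the reaction energy is 6.0 kcal/mol, with zero-point energy 6.9 kcal/mol: this step's correction comes to +0.9 kcal/mol.

Zero-point energy is what vibrations hold even at absolute zero; the number of molecules stays the same, so no free motion is traded for vibration: the correction comes from vibrations that have grown stiffer or softer.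

Leaving the class aside and counting all 14,077 computed steps in which one molecule becomes another, none larger than 26 non-hydrogen atoms, the corrections centre on a median of 0.0 kcal/mol, with four in five between -0.9 kcal/mol and +1.8 kcal/mol; a step of an unknown class can go by its electronic reaction energy alone, give or take 1.8 kcal/mol.

In this class by itself 71 steps are counted: a median correction of +0.9 kcal/mol, with four in five from +0.8 kcal/mol to +1.2 kcal/mol; the step told here stands inside that range.

The reaction energy with zero-point energy of a further step of this class is estimated by its electronic reaction energy plus 0.9 kcal/mol, the margin being 0.3 kcal/mol, as far as that range reaches from the median; the margins told here describe the correction's spread, not the reaction energy's accuracy.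

Here the rule by the count of molecules leaves 6.0 kcal/mol as it stands, and the calculation gives 6.9 kcal/mol: a gap of 0.9 kcal/mol, inside that rule's margin of 1.8 kcal/mol.

The class's rule on this step: 6.0 kcal/mol plus 0.9 kcal/mol gives 6.9 kcal/mol, which is the computed value to the tenth; the nearer estimate is the class's.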